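The question is what barriers the four ring-forming paths open to one dipole and one alkene have, and how their transition states compare.

All four paths start from the same two molecules, the dipole `C=C/[CH:2]=[N+:7](\C)[CH2-:3]` and the alkene `COC[CH:5]=[CH2:6]`; what differs is which carbons pair up and the shape of the transition state, endo or exo. In the dipole, C2 carries the vinyl group and is double-bonded to N7, which carries a methyl group and the formal positive charge. C3 is a methylene end with the formal negative charge. In the alkene, C5 carries the methoxymethyl group and C6 is the methylene end.

The endo substituted carbons apart path runs `C=C/[CH:2]=[N+:7](\C)[CH2-:3].COC[CH:5]=[CH2:6]>>C=C[C@@H:2]1[N:7](C)[CH2:3][C@H:5](COC)[CH2:6]1`. Here C2-C6 and C3-C5 form, and the two substituted carbons, C2 and C5, end up apart in the ring. Its exo counterpart, the exo substituted carbons apart path, makes the same two bonds and ends in `C=C[C@H:2]1[CH2:6][C@H:5](COC)[CH2:3][N:7]1C`, a different configuration from `C=C[C@H:2]1[CH2:6][C@@H:5](COC)[CH2:3][N:7]1C`. The other two paths join the atoms the other way round. There C2-C5 and C3-C6 form, the substituted carbons end up bonded to each other, and the products are `C=C[C@H]1[C@@H](COC)CCN1C` on the endo substituted carbons bonded path and `C=C[C@@H]1[C@@H](COC)CCN1C` on the exo substituted carbons bonded path.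

Every product holds a five-membered ring of N7, C2, C3, C5 and C6. In each of them C2-N7 drops to a single bond and C5-C6 drops to a single bond. Three things stay open. How far have the new bonds come at each transition state? How high is each barrier? Does the pairing of the carbons or the endo or exo shape bear on that barrier?

Take the new bonds at the saddle points. By bond order is meant the Wiberg bond order in the IAO basis, by charge the IAO charge, at B3LYP-D3(BJ)/def2-SVP. For the apart pairing, on average the two forming bonds stand at 24% of their change in bond order at the transition state of the endo substituted carbons apart path, and on average the two forming bonds stand at 22% of their change in bond order at the transition state of the exo substituted carbons apart path. For the bonded pairing, on average the two forming bonds stand at 25% of their change in bond order at the transition state of the endo substituted carbons bonded path, and on average the two forming bonds stand at 22% of their change in bond order at the transition state of the exo substituted carbons bonded path. Read across the four, the transition state is early in all four paths.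

The heights of the four saddle points come next. The setting, unless another is named: electronic energy, ωB97M-V/def2-TZVP//B3LYP-D3(BJ)/def2-SVP, the gas phase, with a barrier measured from the separated molecules. The calculation comes to a -0.4 kcal/mol barrier in electronic energy above the separated molecules at ωB97M-V/def2-TZVP//B3LYP-D3(BJ)/def2-SVP in the gas phase on the endo substituted carbons apart path. Its exo counterpart has a -0.7 kcal/mol barrier in electronic energy above the separated molecules at ωB97M-V/def2-TZVP//B3LYP-D3(BJ)/def2-SVP in the gas phase on the exo substituted carbons apart path. With the substituted carbons bonded, the endo shape has a -2.2 kcal/mol barrier in electronic energy above the separated molecules at ωB97M-V/def2-TZVP//B3LYP-D3(BJ)/def2-SVP in the gas phase on the endo substituted carbons bonded path. The exo shape there shows a -1.6 kcal/mol barrier in electronic energy above the separated molecules at ωB97M-V/def2-TZVP//B3LYP-D3(BJ)/def2-SVP in the gas phase on the exo substituted carbons bonded path.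

Now set the two bonded paths side by side: the barrier in electronic energy above the separated molecules at ωB97M-V/def2-TZVP//B3LYP-D3(BJ)/def2-SVP in the gas phase of the exo substituted carbons bonded path and that of the endo substituted carbons bonded path lie 0.6 kcal/mol apart, which counts as about the same. The endo substituted carbons bonded path and the exo substituted carbons bonded path lie too close to name a winner. Within the endo shape, going from the endo substituted carbons apart path to the endo substituted carbons bonded path lowers the barrier in electronic energy above the separated molecules at ωB97M-V/def2-TZVP//B3LYP-D3(BJ)/def2-SVP in the gas phase by 1.8 kcal/mol, from -0.4 kcal/mol to -2.2 kcal/mol. Across both pairing and shape, going from the endo substituted carbons bonded path to the exo substituted carbons apart path raises the barrier in electronic energy above the separated molecules at ωB97M-V/def2-TZVP//B3LYP-D3(BJ)/def2-SVP in the gas phase by 1.5 kcal/mol, from -2.2 kcal/mol to -0.7 kcal/mol. Within the exo shape, the barrier in electronic energy above the separated molecules at ωB97M-V/def2-TZVP//B3LYP-D3(BJ)/def2-SVP in the gas phase on the exo substituted carbons bonded path, -1.6 kcal/mol, and that on the exo substituted carbons apart path, -0.7 kcal/mol, are about the same. The four paths together span a range of 1.8 kcal/mol between the lowest and the highest value of the barrier in electronic energy above the separated molecules at ωB97M-V/def2-TZVP//B3LYP-D3(BJ)/def2-SVP in the gas phase in the series.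

What distinguishes the transition states? One question is how evenly the two new bonds of a path form. In rising order of the synchronicity at the transition state: the endo substituted carbons bonded path, 0.81, and the exo substituted carbons bonded path, 0.83, about the same; the endo substituted carbons apart path, 0.91, and the exo substituted carbons apart path, 0.91, about the same. For the apart pairing, C3-C5 and C2-C6 are about equally far along at the transition state of the endo substituted carbons apart path, and at the transition state of the exo substituted carbons apart path, C3-C5 and C2-C6 are about equally far along.

A second question concerns the charge at the methylene end of the alkene. The computed structures place -0.32 e on C6 at the transition state of the endo substituted carbons apart path and -0.30 e on C6 at the transition state of the endo substituted carbons bonded path.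

And the products at the end of each path? In rising order of the reaction energy in electronic energy between the separate, relaxed molecules of the two sides at ωB97M-V/def2-TZVP//B3LYP-D3(BJ)/def2-SVP in the gas phase: the exo substituted carbons bonded path, -72.2 kcal/mol, and the endo substituted carbons apart path, -71.6 kcal/mol, and the exo substituted carbons apart path, -71.5 kcal/mol, about the same; the endo substituted carbons bonded path, -70.3 kcal/mol.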